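The bonds to be made and broken are those carried by the labels of `CC[N+:4](=[CH2:9])[O-:8].COC(=O)OC[C:3]#[CH:7]>>CC[N:4]1[CH2:9][CH:7]=[C:3](COC(=O)OC)[O:8]1`. The step drawn here, read from left to right, is a 1,3-dipolar cycloaddition of a nitrone to an alkyne. Two bonds form: C9-C7 joins the methylene carbon of the nitrone to the hydrogen-bearing end of the alkyne, and O8-C3 joins the nitrone oxygen to the alkyne carbon that bears the side chain. The drawing shows no bond gone outright. The nitrone is a neutral molecule with two formal charges, the positive one on N4 and the negative one on O8, and its methylene carbon C9 is double-bonded to N4. An ethyl group stands on N4. The alkyne is terminal: C7 carries a hydrogen, and C3 carries a methylene group that links it through oxygen to a methyl carbonate. C9-N4 drops to a single bond. C7-C3 drops to a double bond, the one double bond of the new ring. On the product side the two molecules have become a single neutral one, built on a five-membered ring of N4, C9, C7, C3 and O8, with no formal charge left on N4 or O8. The methyl carbonate side chain stands on C3, the ring carbon bonded to O8. The class is one in which two molecules become one; the geometries, the harmonic frequencies and the energies all come from one level, B3LYP-D3(BJ)/def2-SVP in the gas phase; each reaction energy is the difference between the separate, relaxed molecules of the two sides: what the product side has, less what the reactant side has; each species counts as an ideal gas at 1 atm, 298.15 K. This step's reaction energy is -53.1 kcal/mol in electronic energy and -35.3 kcal/mol in free energy: a correction of +17.8 kcal/mol. By itself the entropy term is +14.8 kcal/mol: of two molecules' translation and rotation only one molecule's is left in the product; beside the entropy term stands +3.0 kcal/mol of zero-point energy and thermal enthalpy. Whatever the class, over 22,021 computed steps in which two molecules become one, the largest with 28 non-hydrogen atoms, the correction has a median of +18.1 kcal/mol, and four in five lie between +16.1 kcal/mol and +19.7 kcal/mol; for a similar step of a class not counted here: add 18.1 kcal/mol to its electronic reaction energy; margin 2.0 kcal/mol. That count is mostly of cycloadditions, though, and a whole class of any kind can lie outside its margin, often at about 15 kcal/mol. For the 422 steps counted in this class alone the correction has a median of +16.9 kcal/mol and spans +15.4 kcal/mol to +18.3 kcal/mol in four cases of five; the step told here stands inside that range. The finer rule puts the reaction energy in free energy of a further step of the class at its electronic reaction energy plus 16.9 kcal/mol, margin 1.5 kcal/mol, as far as that range reaches from the median; both margins are on the correction between the two kinds of energy, neither on the level's own error. The coarser rule, worked on this step, gives -35.0 kcal/mol where the calculation has -35.3 kcal/mol: 0.3 kcal/mol apart, inside the coarser rule's margin of 2.0 kcal/mol. The class's rule on this step: -53.1 kcal/mol plus 16.9 kcal/mol gives -36.2 kcal/mol, 0.9 kcal/mol from the computed -35.3 kcal/mol, inside the class's margin of 1.5 kcal/mol; the nearer estimate is the coarser one.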